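Which groups sit on or next to the reacting atoms in `[Cl:6][C:1][Cl:5].CC(C)(c1ccc(C#N)cc1)[C:9]#[CH:2]>>CC(C)(c1ccc(C#N)cc1)[C:9]1=[CH:2][C@:1]1([Cl:6])[Cl:5]`? The carbon C1 of `[Cl:6][C:1][Cl:5]` carries the two chlorine atoms Cl5 and Cl6 and is bonded to nothing else. It bears no hydrogen. The alkyne `[CH:2]#[C:9]C(C)(C)c1ccc(C#N)cc1` has its triple bond between C2 and C9. C2 stands at the end of the chain and bears one hydrogen. C9 is bonded to a carbon with no hydrogen on it, and that carbon holds two methyl groups and a benzene ring.

The step drawn here, read from left to right, is an addition of a singlet carbene to an alkyne (a cyclopropene forms).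

What lies beyond the neighbours of the reacting atoms? The benzene ring is six-membered, and its cyano group stands on the ring carbon opposite the one that joins the chain. Neither the ring nor the cyano group takes part in the bond changes as drawn.

What charges are drawn? None: both partners and the product are neutral structures, and two molecules enter to give one.

Which bonds change between the labelled atoms? C1 is joined to both alkyne carbons: C1-C2 forms, and C1-C9 forms. These are the two new bonds of the step, and no bond drawn in the partners breaks. C2-C9, a triple bond in the alkyne, drops to a double bond.

What is new in the product `CC(C)([C:9]1=[CH:2][C:1]1([Cl:6])[Cl:5])c1ccc(C#N)cc1`? A three-membered ring of C1, C2 and C9, with the double bond C2-C9 inside it. C1 now bears Cl5 and Cl6 beside its two ring bonds, C2 keeps its hydrogen, and C9 keeps its substituted chain.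

Electronic energies in the gas phase, barriers from the complex of the two partners; both levels on geometries from B3LYP-D3(BJ)/def2-SVP. From the separated molecules this step's barrier at M06-2X/def2-TZVP reads 1.2 kcal/mol; they first bind to a complex 5.3 kcal/mol below them, and from that complex the barriers here are counted.

This step's barrier reads 6.5 kcal/mol at M06-2X/def2-TZVP and 7.2 kcal/mol at ωB97M-V/def2-TZVP, a move by +0.7 kcal/mol. Its class, 111 steps computed alike, has a median of +0.9 kcal/mol for that change, with eight of ten from +0.4 kcal/mol to +1.6 kcal/mol: this step lies inside that span. In eight of ten or more of these steps the class's median, added to the barrier at M06-2X/def2-TZVP, gave the barrier at ωB97M-V/def2-TZVP to within 0.7 kcal/mol: on a next step of the class computed alike allow for that much. For this step the sum is 7.4 kcal/mol and the barrier at ωB97M-V/def2-TZVP 7.2 kcal/mol: 0.2 kcal/mol apart, within the allowance; with nothing added the two barriers lie 0.7 kcal/mol apart; this step is itself among the 111 steps counted.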